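`C=[CH:6][C@@H:4](O)[C@H:7](N)[CH:8]=O`

What sits at the reacting atoms of the reactant? C4 bears a hydroxyl group and a hydrogen, and it is bonded to C6, the inner carbon of a vinyl group. C7 bears an amino group and a hydrogen, and it is bonded to C8, the carbon of a formyl group. C4 and C7 are bonded to each other, and both are drawn as stereocentres. The step as drawn is `C=[CH:6][C@@H:4](O)[C@H:7](N)[CH:8]=O>>N/[CH:7]=[CH:4]/O.C=[CH:6][CH:8]=O`.

What changes in this step is this: a carbon-carbon bond forms, two carbon-carbon bonds break and a carbon-carbon single bond becomes a double bond; the class of this step holds steps that start from one molecule, taken from two public data sets and computed anew, that share one pattern of such changes with it. In the steps of one class the same bonds change and the same ones share an atom; the members have at most 10 non-hydrogen atoms.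

Which bonds of the reactant are lost? The C4-C6 bond breaks, which parts the vinyl group from C4. The C7-C8 bond breaks in the same step, which parts the formyl group from C7.

Which atoms take part at the saddle point? There the reacting atoms C4, C6, C7 and C8 form a ring of four atoms.

What is new in the products? One molecule gives two. In `C=[CH:6][CH:8]=O` a new bond, C8-C6, forms, and C8 bears C6 in place of C7. In `N/[CH:7]=[CH:4]/O` the C4-C7 single bond rises to a double bond, with the hydroxyl group on C4 and the amino group on C7 drawn trans across it.

Both barriers count from the minimum at the reactant end of the path, at B3LYP-D3(BJ)/def2-SVP in the gas phase, with geometries and harmonic frequencies of that level; in this class one molecule passes through the saddle point.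

No vibration is ever at rest; what all of them keep at absolute zero is the zero-point energy, and its change enters the barrier.

-1.6 kcal/mol: that is the correction of this step, whose barrier is 69.0 kcal/mol in electronic energy and 67.4 kcal/mol with zero-point energy.

Four in five of 406 counted steps of the class show a correction from -3.8 kcal/mol to -2.0 kcal/mol, median -2.8 kcal/mol; this step's correction lies over that range.

To estimate a further step of this class, take 2.8 kcal/mol off its electronic barrier and expect to be within 1.0 kcal/mol, as for at least four in five counted steps.

Here: 66.2 kcal/mol with the median correction, 67.4 kcal/mol by the calculation: 1.2 kcal/mol apart, outside the margin.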